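`C1COC([CH2:3][OH:9])O1.C1CC1[N:1]=[CH2:4]>>C1COC([CH:3]=[O:9])O1.C1CC1[NH:1][CH3:4]`

`c1coc([CH2:3][OH:9])n1.C1CC1[N:1]=[CH2:4]>>c1coc([CH:3]=[O:9])n1.C1CC1[NH:1][CH3:4]`

One class holds both reactions shown: taken from left to right as drawn, either one is an uncatalysed transfer of two hydrogens from an alcohol to an imine.

The single change between the two structures is the group on C3: a 1,3-dioxolan-2-yl group in the 1,3-dioxolan-2-yl member, an oxazol-2-yl group in the oxazol-2-yl member. Each group is a ring of five atoms, attached through the carbon that lies between two ring heteroatoms: two oxygens in the 1,3-dioxolan-2-yl group, one oxygen and one nitrogen in the oxazol-2-yl group. On the left-hand side of either member stand a primary alcohol bearing that group and an imine with a cyclopropyl ring on N1 and a methylene end at C4. On the right-hand side stand an aldehyde bearing the same group and a secondary amine with a methyl group at C4. The right-hand side has the H3-C4 and H9-N1 bonds, which the left-hand side lacks; the H3-C3 and O9-H9 bonds are gone. C3-O9 rises to a double bond, and C4-N1 drops to a single bond. On the left-hand side the changed group sits on C3, the alcohol carbon: its attaching ring carbon is next to an atom whose bonds change. On the right-hand side it sits on C3 as the aldehyde carbon. C4 and N1 belong to the other molecule on both sides.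

The four reaction energies are electronic energies, computed for the gas phase; right-hand side less left-hand side, taken between the separate, relaxed molecules of the two sides: that is either member's reaction energy; the four numbers rest on the structures optimised at B3LYP-D3(BJ)/def2-SVP; lower means further towards the negative; at 1.0 kcal/mol or less apart, two reaction energies are too close to call.

At B3LYP/def2-SVP the reaction energy of the 1,3-dioxolan-2-yl member is -0.6 kcal/mol and that of the oxazol-2-yl member -6.8 kcal/mol; the two differ by 6.2 kcal/mol, with the oxazol-2-yl member the lower.

At B3LYP-D3(BJ)/def2-SVP, -0.6 kcal/mol is computed as the reaction energy of the 1,3-dioxolan-2-yl member, -6.9 kcal/mol as that of the oxazol-2-yl member; the two differ by 6.3 kcal/mol, with the oxazol-2-yl member the lower.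

The difference, the oxazol-2-yl member's reaction energy less the 1,3-dioxolan-2-yl member's, is itself a reaction energy: that of a formal exchange, the oxazol-2-yl member's reaction run forwards and the 1,3-dioxolan-2-yl member's run backwards.

Between B3LYP/def2-SVP and B3LYP-D3(BJ)/def2-SVP the shifts in reaction energy are 0.0 kcal/mol for the 1,3-dioxolan-2-yl member, -0.1 kcal/mol for the oxazol-2-yl member; the difference was -6.2 kcal/mol and becomes -6.3 kcal/mol: a change of 0.1 kcal/mol.

Within the class (166 counted pairs from 154 reactions), the median shift of a reaction energy is 0.5 kcal/mol in size, the median change of a difference 0.2 kcal/mol; eight in ten differences change by 0.6 kcal/mol or less; 115 pairs can be ranked at B3LYP/def2-SVP, and at B3LYP-D3(BJ)/def2-SVP the ranking is unchanged in 107, reversed in none and lost, as too close, in 8; this pair was itself counted.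

In the case of one more pair from this class, the difference at B3LYP/def2-SVP serves as the estimate at B3LYP-D3(BJ)/def2-SVP, to within 0.6 kcal/mol eight times out of ten; in 107 of the 115 ranked pairs the lower member stays the same; the 0.2 kcal/mol of a difference compares with 0.5 kcal/mol for a reaction energy on its own: at least double; what is measured is the change of level, not the error of either level.

For this pair the rule is off by 0.1 kcal/mol, a miss within the 0.6 kcal/mol that covers eight pairs in ten; the oxazol-2-yl member stays the lower member, at B3LYP/def2-SVP and at B3LYP-D3(BJ)/def2-SVP.

How often such an estimate holds was counted on some computed cases of the class; for further cases it may hold less often.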